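The case pairs an alkene, `C=C(C)C`, with a geminal diol, `CC(O)O`; the labelled reaction is `C[C:6](C)=[CH2:3].O[CH:4](O)[CH3:7]>>O[C:4](O)=[CH2:7].C[CH:6](C)[CH3:3]`. Read as drawn, C6 of the alkene carries two methyl groups and is doubly bonded to the terminal methylene carbon C3. In the diol, C4 carries two hydroxyl groups and the hydrogen H4, and its neighbour C7 is a methyl carbon that bears H7. Two bonds form, H4-C6 and H7-C3, and two break, C4-H4 and C7-H7. Between the carbon atoms, C4-C7 rises to a double bond and C6-C3 drops to a single bond. The products are `C=C(O)O` and `CC(C)C`, and the reacting atoms form a ring of six atoms at the transition state.

What would one expect from the structures alone? The forecaster reasoned that the two hydroxyl groups should make H4 leave C4 like a hydride. It thought that the methyl groups should let C6 tolerate positive charge, and that C3 should take up a proton-like hydrogen. The forecaster therefore expected C7-H7 to change before C4-H4. It argued that such staggering would ease the climb, but that the unactivated methyl carbon-hydrogen bond should still keep the climb costly. The forecaster assumed that the overall energy change would be close to neutral, and it inferred that the transition state should be central. The forecaster concluded that two staggered transfers over a single saddle should give a path in two stages.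

Two conventions are needed for following the path. For the energies, energies are given in electronic energy at B3LYP-D3(BJ)/def2-SVP in the gas phase, unless something else is named, and a barrier is counted from the complex of the two partners. For the bonds, bond orders are Wiberg bond orders in the IAO basis.

The place to start is the reactant end of the stretch, with attention to the two hydrogen atoms and the carbon atoms that still carry them: 1% into the stretch of the path in which the bonds change, the electronic energy at B3LYP-D3(BJ)/def2-SVP in the gas phase stands at 22.1 kcal/mol above the complex of the two partners; H4-C6 is 1.76 Å long (bond order 0.06), H7-C3 is 1.98 Å long (0.04), C4-H4 is 1.09 Å long (0.87), C7-H7 is 1.11 Å long (0.92).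

Where does the saddle point lie on this stretch? In the calculation, the transition state comes at 51% of the stretch of the path in which the bonds change. On the position, the blind forecast that the transition state would be central holds: judged by how far the bond changes have come, the transition state is central. The height of the saddle point comes out as a 54.1 kcal/mol barrier in electronic energy above the complex of the two partners at B3LYP-D3(BJ)/def2-SVP in the gas phase. A single-point energy on the same geometry yields a 61.6 kcal/mol barrier in electronic energy above the complex of the two partners at ωB97M-V/def2-TZVP//B3LYP-D3(BJ)/def2-SVP in the gas phase. The blind forecast of 45.0 kcal/mol for the barrier in electronic energy above the complex of the two partners at B3LYP-D3(BJ)/def2-SVP in the gas phase lies 9.1 kcal/mol under the calculated value.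

The next question is whether the two hydrogen atoms arrive at the alkene jointly or in turn. For the two new bonds, along the path H7-C3 and H4-C6 change together. Now the sequence of the two breaking bonds. The blind forecast that C7-H7 would change before C4-H4 along the path stays open: the calculation does not settle it. As to the shape of the path, the forecast that the path would run in two stages does not hold: the path runs in one stage.

What remains is the product side, where the thing to look at is how each hydrogen stands between its old carbon and its new one: 76% into the stretch of the path in which the bonds change, the electronic energy at B3LYP-D3(BJ)/def2-SVP in the gas phase stands at 36.1 kcal/mol above the complex of the two partners; H4-C6 is 1.11 Å long (bond order 0.81), H7-C3 is 1.11 Å long (0.86), C4-H4 is 1.65 Å long (0.12), C7-H7 is 1.76 Å long (0.10).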